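Two bonds have to be made in `C[C:3]#[N+:4][CH2-:5].C[C:2]#[CH:7]>>C[C:3]1=[N:4][CH2:5][CH:7]=[C:2]1C`: C3-C2 and C5-C7. Nothing on the drawing is cut outright, though C2-C7 and C3-N4 are triple bonds on the left and drop to double bonds on the right.

Look at the partners the way you look at any pair of reagents. In `[CH2-:5][N+:4]#[C:3]C`, N4 sits between C3, which carries the methyl group, and C5, the methylene end. The drawing puts a formal plus on N4 and a formal minus on C5, and the product carries neither charge. In `[CH:7]#[C:2]C`, C7 is the terminal carbon with its hydrogen and C2 carries the methyl group. Join C3 to C2 and C5 to C7, and a five-membered ring closes, made of C3, N4, C5, C7 and C2.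

As drawn, from left to right, this step is a 1,3-dipolar cycloaddition of a nitrile ylide to an alkyne.

Anyone planning with this pair has two plain questions. How high is the barrier between the two sides? And how much does that number depend on the level somebody picks?

The saddle point and the minima on both sides were optimised at B3LYP-D3(BJ)/def2-SVP. Every other level here is a single-point energy on those geometries. Unless the sentence names something else, read every energy as electronic energy at B3LYP-D3(BJ)/def2-SVP in the gas phase and every barrier as measured from the separated molecules.

Start with the two levels that keep the functional of the geometry and swap the basis set. In electronic energy in the gas phase, the change from B3LYP-D3(BJ)/def2-SVP to B3LYP-D3(BJ)/6-31G(d)//B3LYP-D3(BJ)/def2-SVP lowers the barrier, counted from the separated molecules, by 1.5 kcal/mol. Next, in electronic energy in the gas phase, the change from B3LYP-D3(BJ)/def2-SVP to B3LYP-D3(BJ)/def2-TZVP//B3LYP-D3(BJ)/def2-SVP raises the barrier, counted from the separated molecules, by 1.4 kcal/mol.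

Three further levels change functional and basis set at once. In electronic energy in the gas phase, the change from B3LYP-D3(BJ)/def2-SVP to M06-2X/def2-TZVP//B3LYP-D3(BJ)/def2-SVP raises the barrier, counted from the separated molecules, by 2.6 kcal/mol. Then, in electronic energy in the gas phase, the change from B3LYP-D3(BJ)/def2-SVP to PBE0-D3(BJ)/def2-TZVP//B3LYP-D3(BJ)/def2-SVP moves the barrier, counted from the separated molecules, by 0.1 kcal/mol: the two values count as about the same. And for the third of them, in electronic energy in the gas phase, the change from B3LYP-D3(BJ)/def2-SVP to ωB97M-V/def2-TZVP//B3LYP-D3(BJ)/def2-SVP raises the barrier, counted from the separated molecules, by 2.3 kcal/mol.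

Now the heights themselves, level by level. On the geometries optimised at B3LYP-D3(BJ)/def2-SVP, the saddle point's and those of the minima on both sides, the barrier in electronic energy above the separated molecules in the gas phase comes to 7.2 kcal/mol at B3LYP-D3(BJ)/def2-SVP, 5.7 kcal/mol at B3LYP-D3(BJ)/6-31G(d), 8.6 kcal/mol at B3LYP-D3(BJ)/def2-TZVP, 9.8 kcal/mol at M06-2X/def2-TZVP, 7.1 kcal/mol at PBE0-D3(BJ)/def2-TZVP and 9.5 kcal/mol at ωB97M-V/def2-TZVP.

The other end of the path is the product ring. How much energy separates the two sides? The calculation arrives at a reaction energy of -92.4 kcal/mol between the separate, relaxed molecules of the two sides, in electronic energy at B3LYP-D3(BJ)/def2-SVP in the gas phase. Next stands a reaction energy of -96.7 kcal/mol between the separate, relaxed molecules of the two sides, in electronic energy at B3LYP-D3(BJ)/6-31G(d)//B3LYP-D3(BJ)/def2-SVP in the gas phase. Then comes a reaction energy of -87.2 kcal/mol between the separate, relaxed molecules of the two sides, in electronic energy at B3LYP-D3(BJ)/def2-TZVP//B3LYP-D3(BJ)/def2-SVP in the gas phase. The series continues with a reaction energy of -91.2 kcal/mol between the separate, relaxed molecules of the two sides, in electronic energy at M06-2X/def2-TZVP//B3LYP-D3(BJ)/def2-SVP in the gas phase. After that stands a reaction energy of -99.3 kcal/mol between the separate, relaxed molecules of the two sides, in electronic energy at PBE0-D3(BJ)/def2-TZVP//B3LYP-D3(BJ)/def2-SVP in the gas phase. The series closes with a reaction energy of -95.9 kcal/mol between the separate, relaxed molecules of the two sides, in electronic energy at ωB97M-V/def2-TZVP//B3LYP-D3(BJ)/def2-SVP in the gas phase.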